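Someone who sees only the structures would look at once for the carbons that must join. Let us call that person the forecaster and put on the board what the forecaster saw, with every reacting atom labelled: `FC(F)(F)O[C:1](/[CH:6]=[CH:3]/CCC[CH:5]=[CH2:4])=[CH2:8]>>FC(F)(F)O[C:1]1=[CH:6][C@H:3]2CCC[C@@H:5]2[CH2:4][CH2:8]1`. The step drawn here, read from left to right, is an intramolecular Diels-Alder reaction. We take our time reading the drawing. C1 carries the trifluoromethoxy group through its oxygen. The chain runs C8, C1, C6, C3, with double bonds at C1-C8 and C3-C6. Three methylene carbons lead from C3 to C5, and C5 and C4 make up the vinyl end. As drawn, two bonds form, C3-C5 and C8-C4. C6-C1 rises to a double bond. C3-C6, C1-C8 and C5-C4 each drop to a single bond. The product carries a five-membered ring fused to a six-membered ring.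

Let us follow the reasoning before we look at anything computed. The forecaster reasoned that the terminal alkene would be unactivated. The forecaster judged that the trifluoromethoxy group would donate only weakly and that its trifluoromethyl part would pull much of that donation back. The forecaster concluded that the barrier would come mainly from the cost of bending the two alkenes toward each other. The short tether should pay back part of that cost. The forecaster assumed that a trans transition state would force the tether into a somewhat awkward conformation. The forecaster inferred a single value for the barrier from these thoughts.

The lengths came from the same tether. The forecaster reasoned that the three-carbon chain would keep C3 and C5 near each other. C3-C5 should therefore be the more developed bond, and C8-C4 should lag between its two free termini. The trifluoromethoxy group was thought to push electron density toward C8 only mildly, so C8-C4 should stay long. The forecaster concluded that both bonds would remain well above their product values and that the transition state would be central.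

Now we turn to the calculation, and we start with the height of the climb. Before any energy goes on the board, we agree on terms: unless something else is named, an energy here is an enthalpy at ωB97M-V/def2-TZVP on geometries from B3LYP-D3(BJ)/def2-SVP in the gas phase, and a barrier is counted from the minimum at the reactant end of the path. For this step the calculation gives a barrier of 24.2 kcal/mol in enthalpy above the minimum at the reactant end of the path at ωB97M-V/def2-TZVP//B3LYP-D3(BJ)/def2-SVP in the gas phase. The blind forecast of 25.0 kcal/mol for the barrier in enthalpy above the minimum at the reactant end of the path at ωB97M-V/def2-TZVP//B3LYP-D3(BJ)/def2-SVP in the gas phase lies 0.8 kcal/mol over the calculated value and counts as a hit. For the step as a whole we write down a reaction energy of -37.2 kcal/mol in enthalpy between the minima at the two ends of the path at ωB97M-V/def2-TZVP//B3LYP-D3(BJ)/def2-SVP in the gas phase.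

What does the saddle point itself look like? The structure there carries a single imaginary frequency of 498i cm-1. Looking into that mode, of the stretching of the two forming bonds in the imaginary mode, C3-C5 makes up 43%. The path has a single stage.

How long are the new bonds at that point? Taking the five-membered ring closure, the optimised structure has C3-C5 measuring 2.22 Å at the transition state, and the path finishes with C3-C5 measuring 1.53 Å at the product end of the path. The blind forecast of 2.18 Å for C3-C5 at the transition state is 0.04 Å shorter than the calculated value and counts as a hit. Across the other side of the growing ring, we read C8-C4 measuring 2.24 Å, and the path ends with C8-C4 measuring 1.54 Å at the product end of the path. The blind forecast of 2.32 Å for C8-C4 at the transition state is 0.08 Å longer than the calculated value and counts as a hit. Side by side, C3-C5 at the transition state, 2.22 Å, and C8-C4, 2.24 Å, are about the same.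

How far have the bonds come? We need one more convention for that: by bond order is meant the Wiberg bond order in the IAO basis, by charge the IAO charge, at B3LYP-D3(BJ)/def2-SVP. The computed saddle point has a bond order of 0.35 for C3-C5 at the transition state and a bond order of 0.39 for C8-C4. Along the chain from C8 to C3 we find a bond order of 1.35 for C6-C1, a bond order of 1.48 for C3-C6 and a bond order of 1.47 for C1-C8. The vinyl end shows a bond order of 1.51 for C5-C4. C3-C5 stands at 35% of its change in bond order, and C8-C4 stands at 39% of its change in bond order. On average the two forming bonds stand at 37% of their change in bond order. C8-C4 and C3-C5 are about equally far along at the transition state. The blind forecast that the transition state would be central does not hold: this is an early transition state.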